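The two partners are `CC(=O)O`, with labels `C[C:5](O)=[O:2]`, and `C/C=C/N`, with labels `C/[CH:1]=[CH:8]/N`. In the acid, the carbonyl carbon C5 bears a methyl group and a hydroxyl group and is doubly bonded to O2. In the second partner, C1 and C8 share a double bond; C1 carries a methyl group and a hydrogen, C8 carries an amino group and a hydrogen. The product `C[C@:5]1(O)[O:2][C@@H:8](N)[C@@H:1]1C` is a ring of four atoms in which all these groups remain where they were: C5 keeps its methyl and hydroxyl groups, C8 its amino group, C1 its methyl group.

Reading reactants against product gives the list of changes. C5-C1 forms. O2-C8 forms. C8-C1 drops to a single bond, and C5-O2 drops to a single bond as well. The four reacting atoms make up the whole of the new ring, and the transition state too is a ring of four atoms. The drawn structures carry the matter up to this point and leave several questions open. Do the two new bonds form side by side, or one after the other? Where on the path does the transition state lie? How high is the barrier?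

Two conventions are needed for what follows. As to bonding, the bond orders are of Wiberg's kind, in the IAO basis. As to energies, what follows is electronic energy at B3LYP-D3(BJ)/def2-SVP in the gas phase wherever nothing else is named, with each barrier counted from the complex of the two partners.

The place to begin is the reactant end of the path, and what there is to look at is the pair of contacts across the future ring, carbon to carbon on one side and oxygen to carbon on the other. The calculation finds that 3% into the stretch of the path in which the bonds change, the electronic energy at B3LYP-D3(BJ)/def2-SVP in the gas phase stands at 17.5 kcal/mol above the complex of the two partners; C5-C1 is 2.36 Å long (bond order 0.09), O2-C8 is 2.65 Å long (0.02).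

The next thing to look at is the top of the profile and the position of the four ring atoms there. According to the calculation, the transition state lies at 50% of the stretch of the path in which the bonds change. At that place, 50% into the stretch of the path in which the bonds change, the electronic energy at B3LYP-D3(BJ)/def2-SVP in the gas phase stands at 48.0 kcal/mol above the complex of the two partners; C5-C1 is 1.72 Å long (bond order 0.68), O2-C8 is 2.28 Å long (0.17). For the top of the profile the calculation gives a barrier of 48.0 kcal/mol in electronic energy above the complex of the two partners at B3LYP-D3(BJ)/def2-SVP in the gas phase. A single-point energy on the same geometries gives a barrier of 44.8 kcal/mol in electronic energy above the complex of the two partners at ωB97M-V/def2-TZVP//B3LYP-D3(BJ)/def2-SVP in the gas phase.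

What remains is the product end of the path, where the ring can be inspected bond by bond, again with the carbon-carbon and the oxygen-carbon contact side by side. The calculation finds that 98% into the stretch of the path in which the bonds change, the electronic energy at B3LYP-D3(BJ)/def2-SVP in the gas phase stands at 19.8 kcal/mol above the complex of the two partners; C5-C1 is 1.54 Å long (bond order 0.94), O2-C8 is 1.62 Å long (0.77).

The question of sequence is settled by following each new bond through its own change. In the calculation, C5-C1 reaches half of its change at 39% of the stretch of the path in which the bonds change, while O2-C8 reaches half of its change at 68% of that stretch. As to the shape of the profile, the path has a single stage. Within it, along the path O2-C8 lags behind C5-C1.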